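The case is a formal shift of a methylamino group across an imine nitrogen. In the reactant `C[C:9](C)=[N:3][C@@H:2](N)[NH:5]C`, C2 is a carbon bearing one hydrogen and three nitrogen substituents: a free amino group, the methylamino nitrogen N5, and the imine nitrogen N3. N3 is in turn doubly bonded to C9, which carries two methyl groups. N5 keeps its hydrogen and its methyl group throughout. In the product `C[C:9](C)(/[N:3]=[CH:2]/N)[NH:5]C`, N5 sits on C9, which is now a carbon with four single bonds, and the double bond lies between N3 and C2, next to the amino group that stays on C2.

Reading the two drawings against each other gives the list of changes. N5-C9 forms. C2-N5 breaks. C9-N3 drops to a single bond, and C2-N3 rises to a double bond. The reacting atoms N5, C2, N3 and C9 form a ring of four atoms at the transition state, N3 being the atom that links the carbon left by N5 to the carbon that receives it.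

Three questions are open at this stage. Do the new bond and the breaking bond change together or one after the other? Where on the path does the transition state lie? And how high is the barrier for a migration through so small a ring?

Two conventions are needed to follow the path. For the energies, unless something else is named, an energy here is an electronic energy at B3LYP-D3(BJ)/def2-SVP in the gas phase, and a barrier is counted from the minimum at the reactant end of the path. For the bonds, the bond orders are of Wiberg's kind, in the IAO basis.

The place to look at the reactant end is the distance between N5 and the imine carbon, set against the bond that still holds N5 to C2. In the calculation, 2% into the stretch of the path in which the bonds change, the electronic energy at B3LYP-D3(BJ)/def2-SVP in the gas phase stands at 31.0 kcal/mol above the minimum at the reactant end of the path; N5-C9 is 2.33 Å long (bond order 0.07), C2-N5 is 1.51 Å long (0.94).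

From here the matter of interest is the sequence of the two events at N5. On this the computed path is explicit: along the path N5-C9 changes before C2-N5. More closely, N5-C9 is half changed at 39% of the stretch of the path in which the bonds change, whereas C2-N5 is half changed at 66% of that stretch.

The position of the saddle point can be placed on the same scale: the transition state comes at 43% of that stretch. At that point N5-C9 is further along than C2-N5 at the transition state.

The height of the saddle point is the next quantity. The path's own level yields a barrier in electronic energy above the minimum at the reactant end of the path at B3LYP-D3(BJ)/def2-SVP in the gas phase that comes to 49.5 kcal/mol. A single-point evaluation on the same geometries returns a barrier in electronic energy above the minimum at the reactant end of the path at ωB97M-V/def2-TZVP//B3LYP-D3(BJ)/def2-SVP in the gas phase that comes to 48.3 kcal/mol.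

What remains is the product end of the path, where the same two contacts of N5 are to be inspected again, now with C9 as the carbon that holds it and C2 as the carbon it has left. There, 98% into the stretch of the path in which the bonds change, the electronic energy at B3LYP-D3(BJ)/def2-SVP in the gas phase stands at 24.3 kcal/mol above the minimum at the reactant end of the path; N5-C9 is 1.51 Å long (bond order 0.95), C2-N5 is 2.23 Å long (0.09).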